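The forecaster saw only the drawn structures, the list of bonds that change, and the method that was to be used. It saw no energy, no length and no bond order. The reactant is `[H]/N=C\CCO`, a chain that carries a hydroxyl group at one end and an imine at the other. The products are `C=O` and `C=CN`. With labels the whole step is `[H]/[N:8]=[CH:6]\[CH2:7][CH2:1][OH:4]>>[O:4]=[CH2:1].[NH2:8][CH:6]=[CH2:7]`.

What has to happen can be read off the drawing. N8-H4 forms. O4-H4 breaks, and C1-C7 breaks. C1-O4 rises to a double bond, C7-C6 rises to a double bond, and C6-N8 drops to a single bond. The atoms O4, H4, N8, C6, C7 and C1 can close a ring of six.

How high would the barrier be? The forecaster reasoned that a carbon-carbon single bond and a bond from oxygen to hydrogen would both have to be given up to a great extent before the new double bonds could pay back. It thought that the heteroatoms should ease the passage, since the lone pair on nitrogen would accept the hydrogen readily and oxygen would release it more willingly than a carbon would. The forecaster concluded that the barrier should lie somewhat under that of the all-carbon relative.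

What would the saddle point look like? The forecaster pictured a fairly even process, with the carbon-carbon bond expected to be stretched beyond its resting length. It expected the hydrogen to stand roughly midway between oxygen and nitrogen. The forecaster judged that cleavage and hydrogen transfer would each be about midway, and that the cost of the reaction would shift things only moderately toward the products. Its guess for the position of the transition state was central.

Now the calculation, beginning with the geometry of the ring. The migrating hydrogen starts with O4-H4 at 0.97 Å at the reactant end of the path. The optimised saddle point has O4-H4 at 1.29 Å at the transition state and N8-H4 at 1.24 Å. On the new bond to nitrogen, the forecast of 1.28 Å for N8-H4 is 0.04 Å longer than the calculated value and counts as a hit.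

The next question is the carbon-carbon bond. The chain begins with C1-C7 at 1.54 Å at the reactant end of the path. At the top of the path the computed structure shows C1-C7 at 2.05 Å at the transition state. The forecast of 2.18 Å for C1-C7 is 0.13 Å longer than the calculated value and counts as a hit.

What moves at the saddle point? The structure has a single imaginary frequency of 1249i cm-1. In that motion, of the stretching of the three forming and breaking bonds in the imaginary mode, O4-H4 makes up 57%, and of the stretching of the three forming and breaking bonds in the imaginary mode, C1-C7 makes up 2%.

How high is the climb? For the convention, what follows is electronic energy at ωB97M-V/def2-TZVP on geometries from B3LYP-D3(BJ)/def2-SVP in the gas phase wherever nothing else is named, with each barrier counted from the minimum at the reactant end of the path. The passage through the ring costs a 42.8 kcal/mol barrier in electronic energy above the minimum at the reactant end of the path at ωB97M-V/def2-TZVP//B3LYP-D3(BJ)/def2-SVP in the gas phase. As to that height, the blind forecast of 37.0 kcal/mol for the barrier in electronic energy above the minimum at the reactant end of the path at ωB97M-V/def2-TZVP//B3LYP-D3(BJ)/def2-SVP in the gas phase lies 5.8 kcal/mol under the calculated value. The fragmentation comes with a reaction energy of 15.7 kcal/mol in electronic energy between the minima at the two ends of the path at ωB97M-V/def2-TZVP//B3LYP-D3(BJ)/def2-SVP in the gas phase.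

How far have the bonds come at the top? A word on the measure: bond orders are Wiberg bond orders in the IAO basis and charges are IAO charges, at B3LYP-D3(BJ)/def2-SVP. For the two breaking bonds, O4-H4 stands at 56% of its change in bond order at the transition state, and C1-C7 stands at 53% of its change in bond order. For the forming bond, N8-H4 stands at 53% of its change in bond order. Across the set, the three forming and breaking bonds have made 54% of their change in bond order on average, and the analysis assigns a synchronicity of 0.98 at the transition state. The three bonds that only change their order show a bond order of 1.41 for C1-O4 at the transition state, a bond order of 1.42 for C7-C6 and a bond order of 1.41 for C6-N8. Where the saddle point lies along the path is the remaining question: the blind forecast that the transition state would be central holds: the saddle point is central.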